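`C[C:3](=O)[N:2](C)/[CH:6]=[N:8]/Cc1ccccc1`

Study notes, for my later self. N2 carries a methyl group and an acetyl group, whose carbonyl carbon is C3. N8 carries a benzyl group. C6 has one hydrogen and stands between the two nitrogens, with a single bond to N2 and a double bond to N8. The reaction as drawn: `C[C:3](=O)[N:2](C)/[CH:6]=[N:8]/Cc1ccccc1>>C[C:3](=O)[N:8](Cc1ccccc1)/[CH:6]=[N:2]/C`. Reading across the arrow, C3-N8 forms and C3-N2 breaks, and the acetyl group ends up on the nitrogen with the benzyl group. N2-C6 rises to a double bond and C6-N8 drops to a single bond. The methyl group stays on N2, the benzyl group stays on N8, and C6 keeps its hydrogen. Both sides therefore have the same kinds of bonds, with the methyl and benzyl ends trading places. As drawn, from left to right, this step is a 1,3-shift of an acyl group between the two nitrogens of an amidine.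

The saddle point and the minima on both sides were optimised at B3LYP-D3(BJ)/def2-SVP, and every other level here is a single point on those geometries. How high does the saddle point stand above the reactant? How far does that number differ from level to level for this one saddle point? And where do the two ends of the path sit relative to each other? Energies are given in electronic energy at B3LYP-D3(BJ)/def2-SVP in the gas phase, unless something else is named, and a barrier is counted from the reactant at its lowest located minimum.

For the acetyl carbon passing from N2 to N8, the starting number is a 40.0 kcal/mol barrier in electronic energy above the reactant at its lowest located minimum at B3LYP-D3(BJ)/def2-SVP in the gas phase. The single points come in this order: one functional, then another, then a second basis set with that one. The opening entry is a 42.0 kcal/mol barrier in electronic energy above the reactant at its lowest located minimum at M06-2X/6-311+G(d,p)//B3LYP-D3(BJ)/def2-SVP in the gas phase. Next comes a 39.6 kcal/mol barrier in electronic energy above the reactant at its lowest located minimum at ωB97X-D/6-311+G(d,p)//B3LYP-D3(BJ)/def2-SVP in the gas phase. The closing entry of the series is a 40.4 kcal/mol barrier in electronic energy above the reactant at its lowest located minimum at ωB97X-D/def2-TZVP//B3LYP-D3(BJ)/def2-SVP in the gas phase.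

Now the two ends of the path, with the acetyl group on N2 on the left and on N8 on the right. The optimisation level gives a reaction energy in electronic energy between the separate, relaxed molecules of the two sides at B3LYP-D3(BJ)/def2-SVP in the gas phase that comes to -1.9 kcal/mol. The series of single points opens with a reaction energy in electronic energy between the separate, relaxed molecules of the two sides at M06-2X/6-311+G(d,p)//B3LYP-D3(BJ)/def2-SVP in the gas phase that comes to -1.2 kcal/mol. Next stands a reaction energy in electronic energy between the separate, relaxed molecules of the two sides at ωB97X-D/6-311+G(d,p)//B3LYP-D3(BJ)/def2-SVP in the gas phase that comes to -1.2 kcal/mol. The series closes on a reaction energy in electronic energy between the separate, relaxed molecules of the two sides at ωB97X-D/def2-TZVP//B3LYP-D3(BJ)/def2-SVP in the gas phase that comes to -0.9 kcal/mol.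

Back to the saddle point, with each barrier now set beside the one from the level of the geometry, in the same order as above. Set against B3LYP-D3(BJ)/def2-SVP, M06-2X/6-311+G(d,p)//B3LYP-D3(BJ)/def2-SVP raises the barrier, counted from the reactant at its lowest located minimum, by 2.0 kcal/mol, both in electronic energy in the gas phase. Second in the series, set against B3LYP-D3(BJ)/def2-SVP, ωB97X-D/6-311+G(d,p)//B3LYP-D3(BJ)/def2-SVP moves the barrier, counted from the reactant at its lowest located minimum, by 0.4 kcal/mol, which counts as about the same, both in electronic energy in the gas phase. Third, set against B3LYP-D3(BJ)/def2-SVP, ωB97X-D/def2-TZVP//B3LYP-D3(BJ)/def2-SVP moves the barrier, counted from the reactant at its lowest located minimum, by 0.4 kcal/mol, which counts as about the same, both in electronic energy in the gas phase.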